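Let us put the step on the board: `C[CH:9]1C[CH:1]1N/[C:8](N)=[N:5]/N>>C[C@@H:9]1C[CH-:1][NH+]=[C:8](N)[N:5]1N`.

The forecaster pictured a nucleophilic ring opening of the cyclopropane, with N5 swinging over to attack C9. Before we follow that thought, let us read what is drawn. On the left the ring holds C1, C9 and a methylene carbon. C9 carries the methyl group. C1 carries a nitrogen that leads on to C8, and C8 carries an amino group and a double bond to N5, which in turn carries an amino group of its own. On the right C9-N5 forms and C1-C9 breaks, while C8-N5 drops to a single bond and the bond from C8 to the nitrogen on C1 rises to a double bond. The reactant has a three-membered ring and the product has a six-membered ring. The product is drawn with a formal negative charge on C1 and a formal positive charge on the nitrogen next to it. C1 and C9 stay linked through the methylene carbon.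

Now back to the forecaster. The forecaster reasoned that the electron pair of the breaking bond would have nowhere good to go. The forecaster expected that pair to end on C1 as a carbanion next to a protonated imine nitrogen. The forecaster judged such charge separation to be costly. The forecaster concluded that the product should lie well above the reactant. The forecaster reasoned that the barrier should therefore be high. The forecaster argued that a product so high would have a transition state resembling it, and it concluded that this transition state would be late. The forecaster pictured C1-C9 largely broken and C9-N5 mostly formed at that point. It guessed a length for each of these two bonds from that picture.

So we turn to the calculation. What follows is electronic energy at B3LYP-D3(BJ)/def2-SVP in the gas phase wherever nothing else is named, with each barrier counted from the minimum at the reactant end of the path.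

How high is the climb? One answer is a barrier of 71.1 kcal/mol in electronic energy above the minimum at the reactant end of the path at M06-2X/def2-TZVP//B3LYP-D3(BJ)/def2-SVP in the gas phase. A second answer is a barrier of 70.1 kcal/mol in electronic energy above the minimum at the reactant end of the path at ωB97M-V/def2-TZVP//B3LYP-D3(BJ)/def2-SVP in the gas phase. The third answer is a barrier of 60.7 kcal/mol in electronic energy above the minimum at the reactant end of the path at B3LYP-D3(BJ)/def2-SVP in the gas phase. The blind forecast of 45.0 kcal/mol for the barrier in electronic energy above the minimum at the reactant end of the path at B3LYP-D3(BJ)/def2-SVP in the gas phase was 15.7 kcal/mol too low.

And the product end of the step? For the whole step we write down a reaction energy of 28.2 kcal/mol in electronic energy between the minima at the two ends of the path at B3LYP-D3(BJ)/def2-SVP in the gas phase.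

Now we look inside the saddle point, atom by atom. Bond orders are Wiberg bond orders in the IAO basis and charges are IAO charges. For the carbon that ends with the formal negative charge we note -0.01 e on C1 at the reactant end of the path and -0.35 e on C1 at the transition state. For the carbon bearing the methyl group we note -0.11 e on C9 at the reactant end of the path and -0.02 e on C9 at the transition state. For the nitrogen that receives the new bond we note -0.38 e on N5 at the reactant end of the path and -0.25 e on N5 at the transition state.

Three bond orders go on the board beside these charges: C9-N5 with a bond order of 0.39, C1-C9 with a bond order of 0.32 and C8-N5 with a bond order of 1.41. How far has each bond travelled? C9-N5 has covered 41% of the way to its product bond order, and C1-C9 has covered 68% of the way to its product bond order. On average the two forming and breaking bonds stand at 54% of their change in bond order. The calculation also assigns a synchronicity of 0.75 at the transition state. The blind forecast that the transition state would be late does not hold: the transition state is central.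

Let us compare the two bonds at that point. C1-C9 is further along than C9-N5 at the transition state. Over the whole reaction coordinate, the path runs in one stage, and along the path C1-C9 changes before C9-N5.

That leaves the distances. The ring bond starts with C1-C9 at 1.51 Å at the reactant end of the path and reaches C1-C9 at 2.41 Å at the transition state. The forecast of 2.15 Å for C1-C9 was 0.26 Å too short. For the new bond we note C9-N5 at 1.47 Å at the product end of the path and C9-N5 at 2.12 Å at the transition state. The forecast of 1.95 Å for C9-N5 was 0.17 Å too short. For steps of this kind the more reliable ωB97M-V/def2-TZVP puts the reaction energy about 6 kcal/mol higher than B3LYP-D3(BJ)/def2-SVP does, which would make it about +34 kcal/mol for this step.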